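`C/[CH:1]=[S+:9]/[O-:6].COC(=O)[C:2]#[C:3]C(F)(F)F`

Five atoms make up the ring in which the bonds change at the saddle point: C1, S9 and O6 from one molecule, C2 and C3 from the other. Here is the reaction as drawn, with the labels on: `C/[CH:1]=[S+:9]/[O-:6].COC(=O)[C:2]#[C:3]C(F)(F)F>>COC(=O)[C:2]1=[C:3](C(F)(F)F)[C@H:1](C)[S:9][O:6]1`. The step drawn here, read from left to right, is a 1,3-dipolar cycloaddition of a sulfine (a thiocarbonyl oxide) to an alkyne.

Note to self: go through the partners one at a time. The sulfine is `C/[CH:1]=[S+:9]/[O-:6]`. Its reacting unit is the chain C1, S9, O6, with a double bond between C1 and S9 and a single bond between S9 and O6. S9 has a formal plus charge and O6 a formal minus charge. C1 carries a methyl group and one hydrogen; S9 and O6 carry no further groups.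

The alkyne is `COC(=O)[C:2]#[C:3]C(F)(F)F`. Both of its triple-bonded carbons are substituted, and neither has a hydrogen. C2 carries the methyl ester group, attached through the carbonyl carbon. C3 carries the trifluoromethyl group.

Now the bonds, read straight off the two sides of the drawing. Two new bonds close the ring, and no bond breaks as drawn. C1-C3 forms, joining the sulfine carbon with the methyl group to the alkyne carbon with the trifluoromethyl group. O6-C2 forms, joining the sulfine oxygen to the alkyne carbon with the ester group. C1-S9 drops to a single bond. C3-C2 is drawn triple in the alkyne and double in the product.

The product is `COC(=O)[C:2]1=[C:3](C(F)(F)F)[C@H:1](C)[S:9][O:6]1`. Walking round its ring from C2 gives C3, C1, S9, O6 and back to C2. S9 and O6 have no formal charges any more, and S9 is bonded to C1 and O6. C1 now has four single bonds, to the methyl group, its hydrogen, C3 and S9, and it is the one stereocentre in the drawing. The ester group stays on C2, which is also bonded to O6, and the trifluoromethyl group stays on C3, which is also bonded to C1. So the two groups of the alkyne end up on the two carbons of the ring double bond.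

Energies are electronic, at B3LYP-D3(BJ)/def2-SVP in the gas phase, counted from the complex of the two partners; how far a bond has come means the share made of its change in Wiberg bond order between the path's two ends. 14.8 kcal/mol up to the saddle point, -59.3 kcal/mol from end to end of the path. At the saddle point C1-C3 measures 2.22 Å (bond order 0.34) and O6-C2 measures 2.15 Å (bond order 0.28). 29%: so far, on the mean, the two forming bonds have come at the saddle point; over 405 steps of the class, computed alike, the median is 30%, and the middle eight tenths run from 28% to 31%: this step lies at the lower edge of that span, within a point of its end. Of these steps the half with a reaction energy of -57.5 kcal/mol or under has its saddle points at a median of 29%, the other half at 30%: within a point of each other: in this class the two halves do not part; this step is of the more downhill half. Three classes, computed alike and ordered by their median reaction energies, each with that median and, behind it, the median of how far the bonds have come at its saddle points: this step's class, 405 steps: -57.5 kcal/mol, 30%; a cycloreversion of a primary ozonide to a carbonyl oxide and a carbonyl compound, 32 steps: -10.1 kcal/mol, 54%; a [1,5]-sigmatropic hydrogen shift, 508 steps: -3.4 kcal/mol, 49%. Eight of ten or more of the steps of this step's class keep within 2 points of its median; allow for as much on a next step of the class. The def2-SVP basis is too small for the bonds of oxidised sulfur. On the same geometries the more reliable ωB97M-V/def2-TZVP gives this step a barrier of 21.0 kcal/mol and a reaction energy of -51.4 kcal/mol. At ωB97M-V/def2-TZVP the median reaction energy for this step's class would be about -50 kcal/mol in place of -57.5 kcal/mol.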